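The forecaster could see the drawn structures, the bonds that change, the level and the medium of the calculation, and what was being asked; it could see no energy, length or charge from the calculation. The step as drawn is `O=C1CC[N+:4](=[CH2:1])[N-:9]1.CC(C)C[C:8]#[CH:7]>>CC(C)C[C:8]1=[CH:7][CH2:1][N:4]2CCC(=O)[N:9]21`. As drawn, from left to right, this step is a 1,3-dipolar cycloaddition of an azomethine imine to an alkyne. Partner A is `[CH2:1]=[N+:4]1CCC(=O)[N-:9]1`, which bears C1, N4 and N9, and partner B is `[CH:7]#[C:8]CC(C)C`, which bears C7 and C8.

In partner A the methylene carbon C1 is double-bonded to the positively charged N4, and N4 is bonded to the negatively charged N9, which sits next to the ring carbonyl. The ring of partner A has five atoms. In partner B the terminal carbon C7 carries a hydrogen, and C8 carries the isobutyl group. Two new bonds form, C1-C7 and N9-C8, the C1-N4 double bond becomes a single bond, and the triple bond stands as a double bond in the product. The product is two five-membered rings sharing a nitrogen-nitrogen bond.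

From these structures the forecaster reasoned that C1 would be the more open end of the dipole, and mistook C1 for the more nucleophilic end, which in an azomethine imine is the end nitrogen, here N9. It expected C7 to be the easier alkyne carbon to attack because positive character would develop on C8, where the alkyl group could help. In line with its mistaken ranking of the dipole's ends, the forecaster argued that N9 would be a poorer nucleophile because its lone pair would be delocalised into the carbonyl. The isobutyl group on C8 should also make that approach harder. The forecaster concluded that C1-C7 should be well ahead at the transition state and that N9-C8 should be noticeably longer. The forecaster reasoned that the step should be strongly exothermic because a triple bond and a charge-separated dipole would give way to two sigma bonds and a neutral bicyclic system. It concluded that the transition state should come early. The forecaster reasoned that the stabilised cyclic dipole and the unactivated alkyne would hold the barrier above the complex up, while charge neutralisation should push it the other way.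

Now to the calculation. Following the route from the complex to the product, the path has a single stage. The optimised structure has C1-C7 at 2.12 Å at the transition state. The forecast of 2.20 Å for C1-C7 is 0.08 Å longer than the calculated value and counts as a hit. On the nitrogen side the geometry shows N9-C8 at 2.45 Å. The forecast of 2.50 Å for N9-C8 is 0.05 Å longer than the calculated value and counts as a hit. The finished ring has C1-C7 at 1.51 Å at the product end of the path and N9-C8 at 1.40 Å.

Bond orders tell how far each bond has come, and charges are IAO charges and bond orders are Wiberg bond orders in the IAO basis, at B3LYP-D3(BJ)/def2-SVP. The two new links carry a C1-C7 bond order of 0.37 at the transition state and an N9-C8 bond order of 0.20. Of the bonds already present, the structure shows a C1-N4 bond order of 1.39 and a C7-C8 bond order of 2.50. C1-C7 stands at 36% of its change in bond order, and N9-C8 stands at 18% of its change in bond order. On average the two forming bonds stand at 27% of their change in bond order. The blind forecast that the transition state would be early holds: the saddle point is early.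

Across the two partners the structure carries a net charge of -0.02 e on partner A at the transition state and a net charge of 0.02 e on partner B at the transition state. At the methylene end of partner A the route starts with C1 with a charge of -0.21 e at the reactant end of the path and arrives at C1 with a charge of -0.15 e at the transition state. The nitrogen end has N9 with a charge of -0.34 e at the reactant end of the path and then N9 with a charge of -0.31 e at the transition state.

The energies come next, and unless the sentence names something else, read every energy as electronic energy at ωB97M-V/def2-TZVP on geometries from B3LYP-D3(BJ)/def2-SVP in the gas phase and every barrier as measured from the complex of the two partners. Which orbitals face each other across the two partners? Partner A has the HOMO of partner A at -6.2 eV at B3LYP-D3(BJ)/def2-SVP and the LUMO of partner A at -1.7 eV at B3LYP-D3(BJ)/def2-SVP. Partner B has the HOMO of partner B at -7.3 eV at B3LYP-D3(BJ)/def2-SVP and the LUMO of partner B at 1.0 eV at B3LYP-D3(BJ)/def2-SVP. The gap from the HOMO of partner A to the LUMO of partner B at B3LYP-D3(BJ)/def2-SVP, 7.2 eV, is larger than the gap from the HOMO of partner B to the LUMO of partner A at B3LYP-D3(BJ)/def2-SVP, 5.6 eV.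

Both molecules pay to reach the geometry of the crossing. The electronic distortion energy of partner B at B3LYP-D3(BJ)/def2-SVP in the gas phase, 9.9 kcal/mol, is smaller than that of partner A, 12.2 kcal/mol. Against that stands an electronic interaction energy of -19.4 kcal/mol between the two distorted partners at the transition state at B3LYP-D3(BJ)/def2-SVP in the gas phase. The 12.2 kcal/mol of electronic energy to distort partner A, the 9.9 kcal/mol of electronic energy to distort partner B and the electronic interaction energy of -19.4 kcal/mol between them add up to the barrier of 2.7 kcal/mol in electronic energy above the separated molecules at B3LYP-D3(BJ)/def2-SVP in the gas phase.

Over the whole step the calculation gives a reaction energy of -50.8 kcal/mol at ωB97M-V/def2-TZVP//B3LYP-D3(BJ)/def2-SVP in the gas phase, in electronic energy, between the minima at the two ends of the path. The calculation's main figure for the climb is a barrier of 16.2 kcal/mol at ωB97M-V/def2-TZVP//B3LYP-D3(BJ)/def2-SVP in the gas phase, in electronic energy, above the complex of the two partners. The blind forecast of 17.0 kcal/mol for the barrier in electronic energy above the complex of the two partners at ωB97M-V/def2-TZVP//B3LYP-D3(BJ)/def2-SVP in the gas phase lies 0.8 kcal/mol over the calculated value and counts as a hit.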